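What happens when the two molecules in `C[S:5]CC1CC1.C[CH:8](C)[Br:6]>>C[S@@+:5](CC1CC1)[CH:8](C)C.[Br-:6]` meet, how high is the climb, and what does the saddle point look like?

The forecaster's first thought on seeing the structures was that S5 should be a soft, reasonably good nucleophile. Before we go on with that thought, read the drawing with me. S5 carries a methyl group and a cyclopropylmethyl group, whose ring has three carbon atoms. C8 carries two methyl groups, one hydrogen and Br6. As drawn, from left to right, this step is a bimolecular alkylation of a sulfide by an alkyl halide to a sulfonium salt. Partner A is `C[S:5]CC1CC1`, which bears S5, and partner B is `C[CH:8](C)[Br:6]`, which bears Br6 and C8. On the right of the arrow, S5 has three carbon groups and a formal positive charge, and Br6 stands alone as an anion. So S5-C8 is the new bond and C8-Br6 breaks. The ring and the methyl groups keep all their bonds.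

Now back to the forecast. The forecaster thought of bromide as a good leaving group on a weak carbon-bromine bond. The forecaster expected the two methyl groups on C8 to slow the attack at that carbon. The forecaster reasoned that two neutral molecules making separated charges should pay for it in the barrier. The forecaster argued that the methyl groups should push the barrier up, and that the polarizable sulfur should keep it from climbing further. The forecaster reasoned that the products would lie above the reactants even in a polar medium, and that the transition state should therefore sit past the midpoint. The forecaster pictured C8-Br6 considerably stretched and S5-C8 still longer than its final value. The forecaster concluded that the transition state would be late. The forecaster guessed a figure for the barrier and one for each of the two lengths.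

Let us take the geometry before any energy. The calculation locates a saddle point with a single imaginary frequency of 298i cm-1. Of the stretching of the two forming and breaking bonds in the imaginary mode, S5-C8 makes up 55%. Along the path the bonds change in one stage.

Take the breaking bond to begin with. The path holds C8-Br6 at 2.03 Å at the reactant end of the path and C8-Br6 at 2.69 Å at the transition state. On that length, the forecast of 2.55 Å for C8-Br6 was 0.14 Å too short, which counts as a hit.

Now look at the other bond. The optimised structures have S5-C8 at 1.86 Å at the product end of the path and S5-C8 at 2.69 Å at the transition state. The forecast of 2.45 Å for S5-C8 was 0.24 Å too short.

Next, how high is the climb? We need to agree on what the energies mean. Energies are given in electronic energy at ωB97M-V/def2-TZVP//B3LYP-D3(BJ)/ma-def2-SVP (with p functions on hydrogen) in a conductor-like polarizable continuum model of acetonitrile, unless something else is named, and a barrier is counted from the separated molecules; the geometries were optimised in that medium too.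

Which pairing of frontier orbitals is the closer one? For the two molecules on their own, the calculation has the HOMO of partner A at -6.2 eV at B3LYP-D3(BJ)/ma-def2-SVP (with p functions on hydrogen) and the LUMO of partner B at -0.6 eV at B3LYP-D3(BJ)/ma-def2-SVP (with p functions on hydrogen). The gap from the HOMO of partner A to the LUMO of partner B at B3LYP-D3(BJ)/ma-def2-SVP (with p functions on hydrogen), 5.6 eV, is smaller than the gap from the HOMO of partner B to the LUMO of partner A at B3LYP-D3(BJ)/ma-def2-SVP (with p functions on hydrogen), 8.0 eV.

Now split the climb into parts. Imagine bending each partner alone into its saddle-point shape, paying for that, and then letting the two bent partners interact. The 0.1 kcal/mol of electronic energy to distort partner A, the 20.6 kcal/mol of electronic energy to distort partner B and the electronic interaction energy of -9.2 kcal/mol between them add up to the barrier of 11.5 kcal/mol in electronic energy above the separated molecules at B3LYP-D3(BJ)/ma-def2-SVP (with p functions on hydrogen) in a conductor-like polarizable continuum model of acetonitrile.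

The climb you asked about comes out as a barrier of 18.6 kcal/mol in electronic energy above the separated molecules at ωB97M-V/def2-TZVP//B3LYP-D3(BJ)/ma-def2-SVP (with p functions on hydrogen) in a conductor-like polarizable continuum model of acetonitrile. The blind forecast of 27.0 kcal/mol for the barrier in electronic energy above the separated molecules at ωB97M-V/def2-TZVP//B3LYP-D3(BJ)/ma-def2-SVP (with p functions on hydrogen) in a conductor-like polarizable continuum model of acetonitrile was 8.4 kcal/mol too high.

That leaves the look of the saddle point, and here two words need defining. By bond order is meant the Wiberg bond order in the IAO basis, by charge the IAO charge, at B3LYP-D3(BJ)/ma-def2-SVP (with p functions on hydrogen).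

Start with the atoms. Look at Br6, with -0.19 e on Br6 at the reactant end of the path and -0.71 e on Br6 at the transition state. Look at S5 as well, with 0.02 e on S5 at the reactant end of the path and 0.19 e on S5 at the transition state. Between the two molecules, partner A has given up 0.23 e of charge at the transition state.

Now the bonds themselves. The saddle point has S5-C8 with a bond order of 0.28 at the transition state and C8-Br6 with a bond order of 0.36. How far has each one come? S5-C8 has made 30% of its change in bond order, and C8-Br6 has made 61% of its change in bond order. The two forming and breaking bonds have made 46% of their change in bond order on average. As to the placing of the saddle point on the path, the blind forecast that the transition state would be late does not hold: the saddle point is central.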